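Start with the bonds that change in this cobalt hydride alkene complex: `[CoH:4]<-1(<-[C-:3]#[O+])(<-[CH2:5]=[CH:1]1CSc1c2cnn(c2ncn1)Cc1c(cccc1)Cl)(<-[C-]#[O+])<-[C-]#[O+]>>[Co:4](<-[C-:3]#[O+])(<-[C-]#[O+])(<-[C-]#[O+])[CH2:5][CH2:1]CSc1ncnc2c1cnn2Cc1c(cccc1)Cl`. C1-H4 forms while Co4-H4 and Co4-C1 turn into an agostic contact. What happens here is a hydride shift from cobalt to the inner carbon of a bound alkene.

Read the drawing from the metal outward. Co4 holds H4 directly and holds the alkene side-on through C1 and C5, with C5 as the terminal methylene carbon and C1 as the inner carbon. In the starting complex Co4 holds three carbon monoxide ligands. C1 carries a methylene that leads through a sulfur atom to a fused pyrazolopyrimidine, and that ring system ends in a chlorobenzyl group on a pyrazole nitrogen. In the end drawing, C1 has gained H4 and C5 stays on Co4 as an alkyl carbon.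

OrbMol v2 (a neural network potential) provided both energies and geometries; OrbMol v2 aims to copy ωB97M-V/def2-TZVPD, and a small network trained at that level on like steps corrected energies and geometries alike.

The drawing leaves several matters open. Does the alkene have to turn before H4 can travel? At the start the alkene is already lined up with the bond from Co4 to H4. Where does C3 go on the metal during the shift? On Co4, C3 starts opposite H4, and at the end it stands beside H4. Does the metal let go of H4 and C1 once the new bond has formed? It is not drawn, but at the end H4 and C1 are still held by Co4, an agostic contact. What spin state does the complex carry? All three points were calculated with paired spins, as a singlet. What of other ligand placements on Co4? One arrangement of the ligands was computed. What about the thioether and the ring nitrogens as sites of reaction? No other reactive group of the molecule was examined.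

Now follow the shape through the three points, beginning with the new bond. C1-H4 moves from 1.63 Å at the top to 1.17 Å at the finish. On the metal side, the contacts to the travelling hydrogen and its target carbon read as follows. At the top Co4-H4 is 1.50 Å; it is 1.48 Å at the outset and 1.74 Å at the finish. At the top Co4-C1 measures 2.14 Å; it is 2.23 Å at the outset and 2.23 Å at the finish.

The alkene carbons and the alkyl bond come next. C1-C5 moves from 1.36 Å at the outset to 1.40 Å at the top and to 1.50 Å at the finish. At the top Co4-C5 is 2.08 Å, at the finish 1.96 Å. The geometry around the moving hydrogen at the saddle is compact: the angle C5-Co4-H4 measures 88° at the top, and the angle Co4-H4-C1 is 86° at the top. The carbonyl on the metal completes the picture. At the outset Co4-C3 is 1.80 Å, at the top 1.78 Å, at the finish 1.78 Å.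

Now the energies. Numbers mean gas-phase electronic energy, counted from the starting minimum. The path crosses a saddle point 2.6 kcal/mol above the start. A single starting conformer lies behind the barrier. The step ends 6.0 kcal/mol below its start. That same saddle point gives 8.6 kcal/mol for the reverse step. In one direction, forward or back, the barrier lies near the method's error. Zero-point energy is not part of the electronic energies, and a hydrogen moves in this step. Which carbon ends on cobalt was set by the drawing and not found by the calculation.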